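`CCC[C:9](=[CH2:4])[CH2:2][O:5][C:3](OC)=[CH2:6]>>CCC[C:9]([CH2:4][CH2:6][C:3](OC)=[O:5])=[CH2:2]`

`CO[C:3](=[CH2:6])[O:5][CH2:2][C:9](C(=O)N(C)C)=[CH2:4]>>CO[C:3]([CH2:6][CH2:4][C:9](C(=O)N(C)C)=[CH2:2])=[O:5]`

As drawn, from left to right, either reaction is a Claisen-type [3,3]-sigmatropic rearrangement of an allyl vinyl or allyl aryl ether, sulfide or amine.

The two structures differ at one position: the propyl member carries a propyl group on C9, and the dimethylcarbamoyl member carries a dimethylcarbamoyl group, joined through its carbonyl carbon, on that same atom. The rest of the two reactants is identical. Each is an allyl vinyl ether in which O5 links two carbon chains. In the allyl chain, the methylene C2 is bonded to O5 and to C9, and C9 is double-bonded to the terminal methylene C4. In the vinyl chain, C3 is bonded to O5, bears a methoxy group and is double-bonded to the terminal methylene C6. In both reactions the C6-C4 bond forms and the O5-C2 bond breaks. C3-O5 rises to a double bond, as does C2-C9, while C6-C3 and C9-C4 each drop to a single bond. The varied group sits on C9, which is bonded to C4, an end of the new bond, and to C2, an end of the broken one. Each product is a methyl ester with C3 as its carbonyl carbon and O5 as its carbonyl oxygen. Its chain runs through C6 and C4 to C9, which bears the varied group and the terminal methylene C2.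

Electronic energy and the gas phase apply to every barrier here; no lower barrier is named where the two lie within 1.0 kcal/mol; either member's barrier starts from the reactant at its lowest located minimum; one set of geometries, from B3LYP-D3(BJ)/def2-SVP, serves both levels. The members are compared by their boat transition states, and the chair ones are left out.

The propyl member comes to a barrier of 25.5 kcal/mol at B3LYP/def2-SVP, the dimethylcarbamoyl member to one of 20.9 kcal/mol; the gap is 4.6 kcal/mol, and the lower barrier is the dimethylcarbamoyl member's.

At B3LYP-D3(BJ)/def2-SVP the calculation gives 23.3 kcal/mol for the propyl member and 18.5 kcal/mol for the dimethylcarbamoyl member, a gap of 4.8 kcal/mol with the dimethylcarbamoyl member as the lower.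

The change from B3LYP/def2-SVP to B3LYP-D3(BJ)/def2-SVP moves the propyl member's barrier by -2.2 kcal/mol and the dimethylcarbamoyl member's by -2.4 kcal/mol; the dimethylcarbamoyl member's barrier less the propyl member's makes a gap of -4.6 kcal/mol before the change and of -4.8 kcal/mol after, a move of 0.2 kcal/mol.

Across 1,500 counted pairs of 1,538 reactions in this class, a barrier's move has a median size of 3.3 kcal/mol, a gap's move one of 0.5 kcal/mol, and eight of ten gaps move by no more than 1.0 kcal/mol; counted over the 877 pairs whose gap is called at B3LYP/def2-SVP: the same order at B3LYP-D3(BJ)/def2-SVP in 732, the other order in none, too close to call in 145; the count takes in this pair too.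

With a further pair of the class in view, the gap at B3LYP-D3(BJ)/def2-SVP is estimated as the gap at B3LYP/def2-SVP, plus or minus 1.0 kcal/mol in eight cases of ten; a single barrier is another matter: its median move, 3.3 kcal/mol, is at least twice the gap's, 0.5 kcal/mol; what is counted is what the change of level does to a pair's gap, not the error of either level.

This pair's gap moves by 0.2 kcal/mol, within the allowance of 1.0 kcal/mol; the pair's order holds: the dimethylcarbamoyl member has the lower barrier at B3LYP/def2-SVP and at B3LYP-D3(BJ)/def2-SVP.

How often such an estimate holds was counted on some computed cases of the class; for further cases it may hold less often.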